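How far off was a forecast of this step, made from the drawn structures alone?

Let us begin with what the forecaster had in hand and what it lacked. It could see the structures, the bonds that change, the level, the medium and the question put to it. It could see no number of the calculation: no energy, no length, no bond order. Here is the step it looked at: `Cl[c:5]1o[cH:1][cH:7][cH:2]1.CO/[CH:8]=[CH:9]/C=O>>CO[C@@H:8]1[C@@:5]2(Cl)O[C@H:1]([CH:7]=[CH:2]2)[C@H:9]1C=O`. As drawn, from left to right, this step is a Diels-Alder reaction. Partner A is `Cl[c:5]1[cH:2][cH:7][cH:1]o1`, which bears C1, C2, C5 and C7, and partner B is `CO/[CH:8]=[CH:9]/C=O`, which bears C8 and C9.

Read the drawing slowly with me. Partner A is a five-membered ring with one oxygen. C5 and C1 are the two ring carbons bonded to that oxygen; C5 carries the chlorine and C1 carries a hydrogen. C2 is the neighbour of C5, and C7 is the neighbour of C1. Partner B is an open chain in which C8 carries the methoxy group and C9 carries the formyl group. As drawn, C5-C8 and C1-C9 form in the same step, and the ring oxygen ends up as a bridge between C5 and C1. C2-C7 rises to a double bond, while C8-C9 drops to a single bond.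

From there the forecaster built its picture. It reasoned that the ring would surrender its special stabilisation during the step. It expected that loss to keep the barrier up. The forecaster judged that the methoxy group on C8 would push electrons and the formyl group on C9 would pull them, and it mistakenly thought the resulting polarisation would be muted, when in fact the push and the pull reinforce each other. The forecaster reasoned that the chlorine on C5 and the methoxy group on C8 would repel each other. That repulsion should make C5-C8 the longer of the two contacts at the transition state. The forecaster expected C1-C9 to be somewhat shorter. Following its mistaken view of the alkene, it judged the differences in polarisation modest, and it expected both contacts to stay close in length. The forecaster concluded that the barrier should come from the ring's lost stabilisation and the supposedly muted alkene. The forecaster pictured a transition state midway along the path. It expected a structure that would look like neither end.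

Now to the calculation. The path has a single stage, and the saddle point on it carries a single imaginary frequency of 539i cm-1. Of the stretching of the two forming bonds in the imaginary mode, C5-C8 makes up 64%, and of the stretching of the two forming bonds in the imaginary mode, C1-C9 makes up 36%.

Take the contact between C5 and C8. In the optimised saddle point we find C5-C8 at 2.03 Å at the transition state. The forecast of 2.35 Å for C5-C8 proved 0.32 Å too long.

Turn to the contact between C1 and C9. The same structure has C1-C9 at 2.19 Å, and the forecast of 2.25 Å for C1-C9 proved 0.06 Å too long, which counts as a hit. Set side by side, C1-C9 at the transition state, 2.19 Å, is longer than C5-C8, 2.03 Å. The forecast that C5-C8 would be the longer of the two contacts does not hold. The path ends with C5-C8 at 1.58 Å at the product end of the path and C1-C9 at 1.58 Å.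

Next we want the bonding itself. The bond orders are of Wiberg's kind, in the IAO basis and the charges are IAO charges, at B3LYP-D3(BJ)/def2-SVP. The saddle point shows C5-C8 with a bond order of 0.47 at the transition state and C1-C9 with a bond order of 0.38. The ring of partner A has C2-C7 with a bond order of 1.60, C5-C2 with a bond order of 1.20 and C7-C1 with a bond order of 1.27. In partner B the drawn double bond appears as C8-C9 with a bond order of 1.28. Counted along the path, C5-C8 stands at 52% of its change in bond order, and C1-C9 stands at 41% of its change in bond order. On average the two forming bonds stand at 46% of their change in bond order. The blind forecast that the transition state would be central holds: the saddle point is central.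

Which way does charge travel between the partners? Partner A has given up 0.09 e of charge at the transition state, and partner B has taken up 0.09 e of charge at the transition state. Among the frontier orbitals, the gap from the HOMO of partner B to the LUMO of partner A at B3LYP-D3(BJ)/def2-SVP, 6.6 eV, is larger than the gap from the HOMO of partner A to the LUMO of partner B at B3LYP-D3(BJ)/def2-SVP, 4.9 eV.

That leaves the energy, which we kept for the end. Unless something else is named, barriers are counted from the separated molecules and given in electronic energy, in the gas phase, at PBE0-D3(BJ)/def2-SVP//B3LYP-D3(BJ)/def2-SVP. Start with the cost of reshaping each partner: the electronic distortion energy of partner B at B3LYP-D3(BJ)/def2-SVP in the gas phase, 19.1 kcal/mol, is smaller than that of partner A, 25.5 kcal/mol. For the saddle point itself, the 25.5 kcal/mol of electronic energy to distort partner A, the 19.1 kcal/mol of electronic energy to distort partner B and the electronic interaction energy of -22.5 kcal/mol between them add up to the barrier of 22.1 kcal/mol in electronic energy above the separated molecules at B3LYP-D3(BJ)/def2-SVP in the gas phase. Continuum media come in next. Going from the gas phase to the SMD (solvation model based on density) continuum model of toluene at B3LYP-D3(BJ)/def2-SVP, in electronic energy, moves the barrier, counted from the separated molecules, by 0.6 kcal/mol: the two values count as about the same. Going from the gas phase to the SMD (solvation model based on density) continuum model of acetonitrile at B3LYP-D3(BJ)/def2-SVP, in electronic energy, moves the barrier, counted from the separated molecules, by 0.2 kcal/mol: the two values count as about the same. Between the two sides of the step, the calculation gives a reaction energy of -10.3 kcal/mol in electronic energy between the separate, relaxed molecules of the two sides at PBE0-D3(BJ)/def2-SVP//B3LYP-D3(BJ)/def2-SVP in the gas phase.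

Last comes the height of the barrier itself. Level after level on the same structures (the saddle point and the minima on both sides, from B3LYP-D3(BJ)/def2-SVP), the barrier in electronic energy above the separated molecules in the gas phase reads 22.1 kcal/mol at B3LYP-D3(BJ)/def2-SVP, 23.6 kcal/mol at M06-2X/6-311+G(d,p), 25.8 kcal/mol at ωB97M-V/def2-TZVP, 24.4 kcal/mol at ωB97X-D/def2-SVP and 18.9 kcal/mol at PBE0-D3(BJ)/def2-SVP. The blind forecast of 15.0 kcal/mol for the barrier in electronic energy above the separated molecules at PBE0-D3(BJ)/def2-SVP//B3LYP-D3(BJ)/def2-SVP in the gas phase proved 3.9 kcal/mol too low.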